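Notes on one swap, chlorine for hydrogen, on a diene end. The hydrogen member starts from the diene `C=CC=C` and the aldehyde `O=CC1CC1` and ends in the six-membered ring `C1=CC[C@H](C2CC2)OC1`. Labelled, that is `[CH2:2]=[CH:1][CH:4]=[CH2:3].C1CC1[CH:9]=[O:7]>>C1CC1[C@H:9]1[CH2:2][CH:1]=[CH:4][CH2:3][O:7]1`. The cyclopropyl group sits on C9, the carbonyl carbon, in both reactions. C2-C9 forms at one end of the diene and C3-O7 forms at the other. The chloro member starts from `[CH2:2]=[CH:1]/[CH:4]=[CH:3]/Cl` and the same aldehyde, with the chlorine on C3 in the place of a hydrogen. The change therefore sits directly on an atom that gains a bond, the one that ends up joined to the oxygen. C2 and C9 are two atoms that carry the same groups in both reactions.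

Open questions for later me: what does a chlorine on C3 do to the barrier? What happens at the transition state to the bond at C3, and what happens to the one at the other end?

The level is ωB97M-V/def2-TZVP//B3LYP-D3(BJ)/def2-SVP in the gas phase and the energies are given in electronic energy, unless something else is named; a barrier is counted from the separated molecules. The members are compared by their exo transition states, and the endo ones are left out. For the swap, going from the hydrogen member to the chloro member lowers the barrier in electronic energy above the separated molecules at ωB97M-V/def2-TZVP//B3LYP-D3(BJ)/def2-SVP in the gas phase by 1.3 kcal/mol, from 30.1 kcal/mol to 28.8 kcal/mol.

Now the two transition states, and the bond orders are of Wiberg's kind, in the IAO basis and the charges are IAO charges, at B3LYP-D3(BJ)/def2-SVP. Start at the carbon that carries the change. How long is the forming bond to oxygen? C3-O7 at the transition state of the hydrogen member, 1.99 Å, is shorter than that bond at the transition state of the chloro member, 2.04 Å. Then the other end of the diene: how long is the forming bond to the carbonyl carbon? C2-C9 at the transition state of the chloro member, 2.01 Å, is shorter than that bond at the transition state of the hydrogen member, 2.08 Å. Within the chloro member, which of the two has come further? At the transition state of the chloro member, C2-C9 is further along than C3-O7.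

What charge does the substituted carbon carry? The charge on C3 at the transition state of the hydrogen member, -0.12 e, is more negative than that at the transition state of the chloro member, -0.01 e. And the oxygen that is bonding to it? The charge on O7 at the transition state of the chloro member, -0.46 e, is more negative than that at the transition state of the hydrogen member, -0.43 e. At the other pair of reacting atoms, the two members are about the same in the charge on C2 and the charge on C9, all at the transition state. Along the path, the transition state is central in both members.

Where does the step end? The chloro member finishes in `Cl[C@H:3]1[CH:4]=[CH:1][CH2:2][C@H:9](C2CC2)[O:7]1`, a six-membered ring with the chlorine on C3 next to O7. The reaction energy in electronic energy between the separate, relaxed molecules of the two sides at ωB97M-V/def2-TZVP//B3LYP-D3(BJ)/def2-SVP in the gas phase for the hydrogen member, -24.1 kcal/mol, is higher than that for the chloro member, -29.4 kcal/mol.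

And does the C2-C9 distance go along with the barrier?

In this pair the lower barrier in electronic energy above the separated molecules at ωB97M-V/def2-TZVP//B3LYP-D3(BJ)/def2-SVP in the gas phase goes with the shorter C2-C9 distance at the transition state.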